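Notes to self: start with what sits where in `COC(=O)C[N:2]=[N+:8]=[N-:5].c1coc([C:9]#[CH:3])c1>>COC(=O)C[n:2]1[n:8][n:5][cH:3][c:9]1-c1ccco1`. N2 carries the methylene group of the methyl ester chain. N8 stands between N2 and N5, and N5 is the open end of the azide with no substituent. On the alkyne side, C9 bears the furan ring and C3 bears a hydrogen. The new bonds are N2-C9 and N5-C3, so the furan ring and the methylene group land on neighbouring ring atoms of the product. That closes a five-membered ring of N2, N8, N5, C3 and C9.

As drawn, from left to right, this step is a 1,3-dipolar cycloaddition of an azide to an alkyne.

The forecaster reasoned that the azide must bend and that the alkyne must distort out of linearity. It reasoned that the frontier orbital gap is large. The furan ring should lower the distortion cost a little and polarise the triple bond. The ester one carbon away from N2 should add a mild inductive pull. Neighbouring furan and methylene ester groups should push the barrier up for this approach. For the reaction energy the forecaster reasoned that two sigma bonds replace two pi components and that the new triazole ring brings strong stabilisation. The neighbouring groups should temper that energy release slightly.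

Time for numbers. Convention from here on: the level is ωB97M-V/def2-TZVP//B3LYP-D3(BJ)/def2-SVP in the gas phase, the energies are given in electronic energy and a barrier is counted from the separated molecules, unless something else is named. The calculation gives a barrier of 17.0 kcal/mol at ωB97M-V/def2-TZVP//B3LYP-D3(BJ)/def2-SVP in the gas phase, in electronic energy, above the separated molecules. On the barrier, the blind forecast of 26.0 kcal/mol for the barrier in electronic energy above the separated molecules at ωB97M-V/def2-TZVP//B3LYP-D3(BJ)/def2-SVP in the gas phase proved 9.0 kcal/mol too high.

Keep the geometries and change the level of theory alone. The barrier in electronic energy above the separated molecules in the gas phase, always with the saddle point and the minima on both sides as optimised at B3LYP-D3(BJ)/def2-SVP, comes to 10.5 kcal/mol at B3LYP-D3(BJ)/def2-SVP, 9.7 kcal/mol at B3LYP-D3(BJ)/6-31G(d), 14.8 kcal/mol at PBE0-D3(BJ)/def2-TZVP, 17.1 kcal/mol at ωB97X-D/6-311+G(d,p) and 17.0 kcal/mol at ωB97M-V/def2-TZVP. Now the shifts against the level that made the geometries. Set against B3LYP-D3(BJ)/def2-SVP, B3LYP-D3(BJ)/6-31G(d)//B3LYP-D3(BJ)/def2-SVP moves the barrier, counted from the separated molecules, by 0.8 kcal/mol: the two values count as about the same; both barriers are in electronic energy in the gas phase. Next, set against B3LYP-D3(BJ)/def2-SVP, PBE0-D3(BJ)/def2-TZVP//B3LYP-D3(BJ)/def2-SVP raises the barrier, counted from the separated molecules, by 4.3 kcal/mol; both barriers are in electronic energy in the gas phase. And set against B3LYP-D3(BJ)/def2-SVP, ωB97X-D/6-311+G(d,p)//B3LYP-D3(BJ)/def2-SVP raises the barrier, counted from the separated molecules, by 6.6 kcal/mol; both barriers are in electronic energy in the gas phase.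

Now where the step leads. The step delivers a reaction energy of -70.3 kcal/mol at ωB97M-V/def2-TZVP//B3LYP-D3(BJ)/def2-SVP in the gas phase, in electronic energy, between the minima at the two ends of the path. The geometry optimisation gives a reaction energy of -68.2 kcal/mol at B3LYP-D3(BJ)/def2-SVP in the gas phase, in electronic energy, between the minima at the two ends of the path. The separated molecules show a reaction energy of -76.1 kcal/mol at ωB97M-V/def2-TZVP//B3LYP-D3(BJ)/def2-SVP in the gas phase, in electronic energy, between the separate, relaxed molecules of the two sides. The blind forecast of -60.0 kcal/mol for the reaction energy in electronic energy between the separate, relaxed molecules of the two sides at ωB97M-V/def2-TZVP//B3LYP-D3(BJ)/def2-SVP in the gas phase proved 16.1 kcal/mol too high.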